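Here is the substrate going to its product: `CCC/[CH:3]=[CH:4]/[CH:5]=[CH:8]/COC[CH:2]=[CH2:1]>>CCC[C@H:3]1[CH2:1][C@H:2]2COC[C@H:8]2[CH:5]=[CH:4]1`. A propyl chain sits on C3, one end of the diene that runs C3, C4, C5, C8. C4 and C5 carry only hydrogen. C8, the other end of the diene, carries a tether: a methylene, the ether oxygen, then a second methylene that leads to C2 of the alkene. C1, the far end of that alkene, is a bare methylene end with nothing else on it.

As drawn, from left to right, this step is an intramolecular Diels-Alder reaction. Two bonds have to form, C8-C2 and C3-C1. Closing C8-C2 ties the tether into a ring, and C3-C1 closes the carbon ring. C5-C4 rises to a double bond, while C8-C5, C4-C3 and C2-C1 each drop to a single bond. The product as drawn has a six-membered carbon ring fused to a five-membered ring that holds the oxygen. The transition state has a cis ring fusion.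

How high is the saddle point between these two structures? How much does that height move with the method, and what does solvent do to it?

To put a number on it, the level is ωB97M-V/def2-TZVP//B3LYP-D3(BJ)/def2-SVP in the gas phase, the energies are given in electronic energy and a barrier is counted from the reactant at its lowest located minimum, unless something else is named. On that footing the calculation gives a 26.0 kcal/mol barrier above the reactant at its lowest located minimum, in electronic energy at ωB97M-V/def2-TZVP//B3LYP-D3(BJ)/def2-SVP in the gas phase.

Other methods come next, and one set of structures, the saddle point and the minima on both sides as optimised at B3LYP-D3(BJ)/def2-SVP, gives a barrier in electronic energy above the reactant at its lowest located minimum in the gas phase of 21.6 kcal/mol at B3LYP-D3(BJ)/def2-SVP, 21.5 kcal/mol at B3LYP-D3(BJ)/6-31G(d), 25.7 kcal/mol at M06-2X/def2-TZVP, 20.7 kcal/mol at PBE0-D3(BJ)/def2-TZVP and 26.0 kcal/mol at ωB97M-V/def2-TZVP. Taking the method that made the geometries as the reference, going from B3LYP-D3(BJ)/def2-SVP to B3LYP-D3(BJ)/6-31G(d)//B3LYP-D3(BJ)/def2-SVP, in electronic energy in the gas phase, moves the barrier, counted from the reactant at its lowest located minimum, by 0.1 kcal/mol: the two values count as about the same. For the next swap, going from B3LYP-D3(BJ)/def2-SVP to PBE0-D3(BJ)/def2-TZVP//B3LYP-D3(BJ)/def2-SVP, in electronic energy in the gas phase, moves the barrier, counted from the reactant at its lowest located minimum, by 0.9 kcal/mol: the two values count as about the same. For the third, going from B3LYP-D3(BJ)/def2-SVP to M06-2X/def2-TZVP//B3LYP-D3(BJ)/def2-SVP, in electronic energy in the gas phase, raises the barrier, counted from the reactant at its lowest located minimum, by 4.1 kcal/mol.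

Last comes the solvent, with two continuum treatments for each of two solvents. Starting with the first solvent, going from the gas phase to a conductor-like polarizable continuum model of acetonitrile at B3LYP-D3(BJ)/def2-SVP, in electronic energy, moves the barrier, counted from the reactant at its lowest located minimum, by 0.0 kcal/mol: the two values count as about the same. With its second treatment, going from the gas phase to the SMD (solvation model based on density) continuum model of acetonitrile at B3LYP-D3(BJ)/def2-SVP, in electronic energy, moves the barrier, counted from the reactant at its lowest located minimum, by 0.0 kcal/mol: the two values count as about the same. Turning to the other solvent, going from the gas phase to a conductor-like polarizable continuum model of toluene at B3LYP-D3(BJ)/def2-SVP, in electronic energy, moves the barrier, counted from the reactant at its lowest located minimum, by 0.0 kcal/mol: the two values count as about the same. With the second treatment of that one, going from the gas phase to the SMD (solvation model based on density) continuum model of toluene at B3LYP-D3(BJ)/def2-SVP, in electronic energy, moves the barrier, counted from the reactant at its lowest located minimum, by 0.3 kcal/mol: the two values count as about the same.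

Where does the step lead, once both rings are closed? The step shows a -38.2 kcal/mol reaction energy between the minima at the two ends of the path, in electronic energy at B3LYP-D3(BJ)/def2-SVP in the gas phase. The step also shows a -41.9 kcal/mol reaction energy between the minima at the two ends of the path, in electronic energy at ωB97M-V/def2-TZVP//B3LYP-D3(BJ)/def2-SVP in the gas phase.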